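`CCC/[CH:4]=[S+:2]/[O-:9].CC(=O)[C:1]#[CH:3]`

Bonds to make: C4-C3 and O9-C1, going by `CCC/[CH:4]=[S+:2]/[O-:9].CC(=O)[C:1]#[CH:3]>>CCC[C@H:4]1[S:2][O:9][C:1](C(C)=O)=[CH:3]1`. Nothing is cut outright, but two bonds change order as drawn: C4-S2 drops to a single bond and C3-C1 drops to a double bond. S2-O9 is a single line on both sides of the drawing.

Start with the partner `CCC/[CH:4]=[S+:2]/[O-:9]`. C4 carries one hydrogen and the propyl chain and is double-bonded to S2. S2 bears the formal plus charge, and O9, singly bound to S2, bears the formal minus. That makes a three-atom unit with two ends, C4 and O9, and those ends are the atoms that take new neighbours.

The other partner, `[CH:3]#[C:1]C(C)=O`, is a terminal alkyne. C3 carries the hydrogen, C1 carries the acetyl group, and the triple bond joins them. Both of its carbons get a new neighbour: C3 takes C4, and C1 takes O9.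

Which way round does it go? The product `CCC[C@@H:4]1[CH:3]=[C:1](C(C)=O)[O:9][S:2]1` settles that as drawn: the acetyl-bearing C1 is bound to O9, and the hydrogen-bearing C3 is bound to C4. Walking round the ring gives C4, C3, C1, O9, S2 and back to C4, so five atoms. C1 and C3 keep a double bond inside that ring. S2 and O9 carry no formal charge in the product. C4 has four different neighbours, namely hydrogen, the propyl chain, C3 and S2, and the drawing gives it one configuration. The acetyl group and the propyl chain come through unchanged.

At the saddle point between these structures, the reacting atoms C4, C3, C1, O9 and S2 form a ring of five atoms.

Each number in a solvent rests on single points at the gas-phase geometries, in electronic energy at B3LYP-D3(BJ)/def2-SVP, and is set against the gas phase; the barrier is counted from the complex of the two partners; up to 0.5 kcal/mol counts as about the same. For this saddle point the calculation gives a barrier of 15.3 kcal/mol in the gas phase. Acetonitrile lowers the barrier by 1.2 kcal/mol in the conductor-like model and lowers it by 1.8 kcal/mol in SMD. Toluene lowers the barrier by 0.5 kcal/mol in the conductor-like model and lowers it by 1.0 kcal/mol in SMD: the first counts as about the same as in the gas phase. In the conductor-like model the barrier comes out 0.7 kcal/mol lower in acetonitrile than in toluene. The charges are IAO charges. The labelled atoms are C4, S2 and O9 of the three-atom unit and C1 and C3 of the triple bond: at them C4-C3 and O9-C1 form, C4-S2 drops to a single bond and C3-C1 drops to a double bond, while S2-O9 is drawn single on both sides. At the transition state the labelled atoms bear 0.35 e less charge, signs aside, than at the reactant end of the path. In every 100 steps computed alike whose labelled atoms bear over 0.10 e less charge, signs aside, at the transition state, acetonitrile in the conductor-like model lowers the barrier in 31, raises it in 32 and leaves it about the same in 37: this step belongs to the 31 with the lower barrier; in SMD acetonitrile lowers this step's barrier. On the same geometries the more reliable ωB97M-V/def2-TZVP gives this step a gas-phase barrier of 23.8 kcal/mol.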